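The bonds to look at in `c1c2c(n[nH]c(=O)c2ccc1)CC(=O)N(C[CH:6]=[CH2:5])c1c(C)ccc(S(=O)(=O)N2CCCCCC2)[c:2]1>>c12c(CC(=O)N3C[C@H:6]([c:2]4c(S(=O)(N5CCCCCC5)=O)ccc(c34)C)[CH2:5])n[nH]c(c2cccc1)=O` are C6-C2 and C5-C6. C6-C2 forms, joining the open ring carbon C2 to C6 of the allyl group. C5-C6 drops to a single bond, and in the product C5 is a methylene end carrying the unpaired electron. Read left to right, the step is a five-membered ring closure by an aryl radical on an allyl group.

What sits on or next to the reacting atoms? C2 lies between the ring carbon bearing the sulfonyl group and the ring carbon bearing nitrogen. That nitrogen holds the allyl group, whose methylene links it to C6, and also an amide carbonyl. The sulfonyl group carries a seven-membered ring through its nitrogen, and a methyl group stands on the aromatic ring carbon next to the nitrogen-bearing one.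

How close are C6 and C2 at the saddle, and how long is the alkene bond C5-C6 there? The transition state has C6-C2 measuring 2.29 Å at the saddle, and beside it C5-C6 at 1.34 Å at the transition state. Around that picture stand C5-C6 at 1.32 Å at the path's reactant end and C5-C6 at 1.49 Å at the product end of the path. The ring bond appears as C6-C2 at 1.53 Å in the path's last minimum.

How large is the barrier, and where does the step finish? For the energies, gas-phase electronic energy is meant, counted from the reactant-side minimum. The source of energies and structures is the neural network potential OrbMol v2. The calculation gives this step a barrier that comes to 1.8 kcal/mol. The closure comes with a reaction energy that comes to -30.8 kcal/mol from the first minimum to the last. The path was traced from one initial conformer. The potential imitates ωB97M-V with def2-TZVPD.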